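`CCO/[CH:2]=[CH:4]\[CH2:8][O:9][CH:6]=[CH2:7]`

A: Begin with the bonds. C7-C2 forms, and O9-C8 breaks. Those are the one bond made and the one bond lost on the way from `CCO/[CH:2]=[CH:4]\[CH2:8][O:9][CH:6]=[CH2:7]` to `CCO[C@@H:2]([CH2:7][CH:6]=[O:9])[CH:4]=[CH2:8]`.

B: And the bonds in between?

A: Read them off the drawings. C6-O9 rises to a double bond, and C8-C4 rises to a double bond. C7-C6 drops to a single bond, and C4-C2 drops to a single bond. C2 keeps its ethoxy group throughout and becomes a stereocentre in the aldehyde `C=C[C@H](CC=O)OCC`.

B: So six atoms take part: C2, C4, C8, O9, C6, C7. What shape do they take at the saddle point?

A: There the reacting atoms form a ring of six atoms, a chair. The geometry of that saddle point, and of the minima on both sides, was optimised at B3LYP-D3(BJ)/def2-SVP in the gas phase. Every other level is a single point on those structures.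

B: Then the open questions are plain. How high is the barrier at the geometry's own level? What does each of the other levels do to it, and by how much? Before any energy, give me the convention.

A: Here it is: energies are given in electronic energy at B3LYP-D3(BJ)/def2-SVP in the gas phase, unless something else is named, and a barrier is counted from the reactant at its lowest located minimum.

B: Good. Shifts before barriers, please. Take the levels that keep the name of the geometry's own functional, then the two with the triple-zeta basis set.

A: Taking the level that lacks the dispersion term, in electronic energy in the gas phase, the change from B3LYP-D3(BJ)/def2-SVP to B3LYP/6-31G(d)//B3LYP-D3(BJ)/def2-SVP raises the barrier, counted from the reactant at its lowest located minimum, by 2.9 kcal/mol.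

B: And with the dispersion term kept, in that same basis set?

A: In electronic energy in the gas phase, the change from B3LYP-D3(BJ)/def2-SVP to B3LYP-D3(BJ)/6-31G(d)//B3LYP-D3(BJ)/def2-SVP lowers the barrier, counted from the reactant at its lowest located minimum, by 1.5 kcal/mol.

B: Now the two range-separated levels.

A: For one of them, in electronic energy in the gas phase, the change from B3LYP-D3(BJ)/def2-SVP to ωB97M-V/def2-TZVP//B3LYP-D3(BJ)/def2-SVP raises the barrier, counted from the reactant at its lowest located minimum, by 5.9 kcal/mol. For its companion, in electronic energy in the gas phase, the change from B3LYP-D3(BJ)/def2-SVP to ωB97X-D/def2-TZVP//B3LYP-D3(BJ)/def2-SVP raises the barrier, counted from the reactant at its lowest located minimum, by 6.1 kcal/mol.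

B: Four shifts, each counted from the same starting level. Now the barriers themselves, in the same order, so that I can place each shift beside its number.

A: In the calculation, keeping the structures of the saddle point and of the minima on both sides as B3LYP-D3(BJ)/def2-SVP gave them, the barrier in electronic energy above the reactant at its lowest located minimum in the gas phase is 26.9 kcal/mol at B3LYP-D3(BJ)/def2-SVP, 29.8 kcal/mol at B3LYP/6-31G(d), 25.4 kcal/mol at B3LYP-D3(BJ)/6-31G(d), 32.9 kcal/mol at ωB97M-V/def2-TZVP and 33.0 kcal/mol at ωB97X-D/def2-TZVP.

B: That leaves the reaction energies. What separates the vinyl ether `C=COC/C=C\OCC` from the aldehyde at the geometry's own level?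

A: The optimised minima give a reaction energy of -12.8 kcal/mol in electronic energy between the separate, relaxed molecules of the two sides at B3LYP-D3(BJ)/def2-SVP in the gas phase.

B: And at the two levels with the smaller Pople basis set?

A: One single point yields a reaction energy of -12.8 kcal/mol in electronic energy between the separate, relaxed molecules of the two sides at B3LYP/6-31G(d)//B3LYP-D3(BJ)/def2-SVP in the gas phase. With the dispersion term there is a reaction energy of -14.5 kcal/mol in electronic energy between the separate, relaxed molecules of the two sides at B3LYP-D3(BJ)/6-31G(d)//B3LYP-D3(BJ)/def2-SVP in the gas phase.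

B: Then the last two.

A: The computed values are a reaction energy of -14.6 kcal/mol in electronic energy between the separate, relaxed molecules of the two sides at ωB97M-V/def2-TZVP//B3LYP-D3(BJ)/def2-SVP in the gas phase and a reaction energy of -14.5 kcal/mol in electronic energy between the separate, relaxed molecules of the two sides at ωB97X-D/def2-TZVP//B3LYP-D3(BJ)/def2-SVP in the gas phase.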